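The 3-cyanophenyl member: `C[N+:1]([B-:8](F)(F)[CH2:6][C:3](c1cccc(C#N)c1)=[CH2:7])=[CH2:9]>>C[N:1]([B:8](F)F)[CH2:9][CH2:7][C:3](c1cccc(C#N)c1)=[CH2:6]`

The trifluoromethyl member: `C[N+:1]([B-:8](F)(F)[CH2:6][C:3](C(F)(F)F)=[CH2:7])=[CH2:9]>>C[N:1]([B:8](F)F)[CH2:9][CH2:7][C:3](C(F)(F)F)=[CH2:6]`

The two reactions shown share their class: either one, taken from left to right as drawn, is a transfer of the allyl group from boron to the imine carbon within the adduct of an allylborane with an imine, over a ring of six, giving an aminoborane.

One swap separates the two structures: the group on C3 is a 3-cyanophenyl ring in the 3-cyanophenyl member and a trifluoromethyl group in the trifluoromethyl member. Left-hand side, in both: one molecule carrying two formal charges. N1 is positive, with a methyl group, a double bond to the methylene carbon C9, and a bond to B8. B8 is negative, with two fluorines and the methylene carbon C6. C6 is joined to C3, and C3 is double-bonded to the methylene end C7. Right-hand side, in both: again one molecule, now with no formal charges, and B8 has three neighbours, its two fluorines and N1. Bond changes, the same for both members: C7-C9 is a new bond, absent on the left. C6-B8 is lost. C3-C6 rises to a double bond. C7-C3 drops to a single bond. N1-C9 drops to a single bond. The right-hand chain from N1 therefore runs through C9 and C7 to C3, with C6 as the methylene end. Now the changed group: on each side it sits directly on C3, an atom whose bonds change, and next to C6 and C7. In the 3-cyanophenyl member, the cyano group stands meta to the ring carbon bonded to C3.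

For both members the reaction energy is taken between the reactant and the product, each at its lowest located minimum, right-hand side less left-hand side; the level B3LYP-D3(BJ)/def2-SVP and the gas phase are common to the four reaction energies; which member has the lower, that is the more negative, reaction energy is said only for differences above 1.0 kcal/mol; the structures of reactants and products were optimised once, at B3LYP-D3(BJ)/def2-SVP, and their harmonic frequencies come from that level too; in the free energies the temperature is 298.15 K and each molecule is an ideal gas at 1 atm.

Taken in electronic energy, the reaction energy is -24.0 kcal/mol in the 3-cyanophenyl member's case and -21.4 kcal/mol in the trifluoromethyl member's, so that the 3-cyanophenyl member lies 2.6 kcal/mol lower.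

In free energy the reaction energy of the 3-cyanophenyl member is -22.4 kcal/mol and that of the trifluoromethyl member -20.0 kcal/mol, so that the 3-cyanophenyl member lies 2.4 kcal/mol lower.

Subtracting the 3-cyanophenyl member's reaction energy from the trifluoromethyl member's gives the energy of a formal exchange: the trifluoromethyl member's reaction forwards, the 3-cyanophenyl member's backwards.

As the kind of energy changes, the 3-cyanophenyl member's reaction energy shifts by +1.6 kcal/mol, the trifluoromethyl member's by +1.4 kcal/mol; the difference reads +2.6 kcal/mol in electronic energy and +2.4 kcal/mol in free energy and so changes by 0.2 kcal/mol.

In this class, where 182 pairs of 134 reactions are counted, this change of the kind of energy shifts a reaction energy by 1.7 kcal/mol and the difference within a pair by 0.5 kcal/mol, median sizes; in eight pairs out of ten the difference changes by at most 0.9 kcal/mol; of 102 pairs with a lower member in electronic energy, that member is still the lower in free energy in 87, the other one in none, and the call is too close in 15; the pairs counted for the class include this pair.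

For a pair of the class that was not counted, the difference in electronic energy is kept as the estimate in free energy, with 0.9 kcal/mol either way covering eight cases out of ten; of the 102 ranked pairs the ranking survives in 87; single reaction energies are shifted at least twice as much, 1.7 kcal/mol against 0.5 kcal/mol in the median; whether the harmonic treatment is right in itself, these counts do not say.

Carried over unchanged, this pair's difference would be off by 0.2 kcal/mol, within the 0.9 kcal/mol allowed; the ranking is the same both times: the 3-cyanophenyl member lies lower in electronic energy and in free energy.

How often such an estimate holds was counted on some computed cases of the class; for further cases it may hold less often.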